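Across `O=C1CC[CH:2]=[C:10]1Br.Fc1c(F)c(F)c([C:4](=[O:8])[O:1][OH:7])c(F)c1F>>O=C1CC[C@H:2]2[C@:10]1(Br)[O:7]2.Fc1c(F)c(F)c([C:4]([OH:8])=[O:1])c(F)c1F`, C2-O7, C10-O7 and H7-O8 have to be made, and O7-H7 and O7-O1 have to be broken. C2-C10 drops to a single bond, O1-C4 rises to a double bond, and C4-O8 drops to a single bond. O7 ends up bonded to both C2 and C10, the bromine stays on C10, and H7 ends up on O8.

The step drawn here, read from left to right, is an epoxidation of an alkene by a peracid (the Prilezhaev reaction).

The saddle point between these two sides and the minima on both of them were optimised at B3LYP-D3(BJ)/def2-SVP in the gas phase. Every other level named below is a single point on those geometries. Two questions are open. How high is the barrier at the level of the optimisation? And how far does the number shift when the energy alone is taken at another level?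

The level here is B3LYP-D3(BJ)/def2-SVP in the gas phase and the kind of energy electronic energy, save where another is named; a barrier is measured from the separated molecules. For the saddle point of this epoxide-forming step, the calculation finds an 11.7 kcal/mol barrier above the separated molecules, in electronic energy at B3LYP-D3(BJ)/def2-SVP in the gas phase. Between the two sides of the reaction stands a reaction energy between the separate, relaxed molecules of the two sides, in electronic energy at B3LYP-D3(BJ)/def2-SVP in the gas phase that comes to -44.0 kcal/mol.

What comes out at B3LYP/def2-SVP, where the basis set stays as it was? On those geometries, the single points yield a 16.3 kcal/mol barrier above the separated molecules, in electronic energy at B3LYP/def2-SVP//B3LYP-D3(BJ)/def2-SVP in the gas phase. For the two sides of the reaction, they yield a reaction energy between the separate, relaxed molecules of the two sides, in electronic energy at B3LYP/def2-SVP//B3LYP-D3(BJ)/def2-SVP in the gas phase that comes to -43.8 kcal/mol. Set against the level of the optimisation, with B3LYP-D3(BJ)/def2-SVP as the reference, B3LYP/def2-SVP//B3LYP-D3(BJ)/def2-SVP gives a barrier, counted from the separated molecules, that is 4.6 kcal/mol higher, in electronic energy in the gas phase.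

The basis set comes next: what does B3LYP-D3(BJ)/def2-TZVP give? On the same geometries, its single points have a 14.0 kcal/mol barrier above the separated molecules, in electronic energy at B3LYP-D3(BJ)/def2-TZVP//B3LYP-D3(BJ)/def2-SVP in the gas phase. The two sides stand at a reaction energy between the separate, relaxed molecules of the two sides, in electronic energy at B3LYP-D3(BJ)/def2-TZVP//B3LYP-D3(BJ)/def2-SVP in the gas phase that comes to -40.9 kcal/mol. The shift is this: with B3LYP-D3(BJ)/def2-SVP as the reference, B3LYP-D3(BJ)/def2-TZVP//B3LYP-D3(BJ)/def2-SVP gives a barrier, counted from the separated molecules, that is 2.3 kcal/mol higher, in electronic energy in the gas phase.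

What does a second name among the levels, PBE0-D3(BJ)/def2-SVP, give on the same geometries? The calculation has a 15.3 kcal/mol barrier above the separated molecules, in electronic energy at PBE0-D3(BJ)/def2-SVP//B3LYP-D3(BJ)/def2-SVP in the gas phase. For the two sides there is a reaction energy between the separate, relaxed molecules of the two sides, in electronic energy at PBE0-D3(BJ)/def2-SVP//B3LYP-D3(BJ)/def2-SVP in the gas phase that comes to -49.0 kcal/mol. Against the reference, with B3LYP-D3(BJ)/def2-SVP as the reference, PBE0-D3(BJ)/def2-SVP//B3LYP-D3(BJ)/def2-SVP gives a barrier, counted from the separated molecules, that is 3.6 kcal/mol higher, in electronic energy in the gas phase.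

One level remains, PBE0-D3(BJ)/def2-TZVP, and the same questions go to it. On the same geometries, its single points yield a 17.5 kcal/mol barrier above the separated molecules, in electronic energy at PBE0-D3(BJ)/def2-TZVP//B3LYP-D3(BJ)/def2-SVP in the gas phase. On the two sides of the reaction, the energies yield a reaction energy between the separate, relaxed molecules of the two sides, in electronic energy at PBE0-D3(BJ)/def2-TZVP//B3LYP-D3(BJ)/def2-SVP in the gas phase that comes to -45.8 kcal/mol. Last comes the shift: with B3LYP-D3(BJ)/def2-SVP as the reference, PBE0-D3(BJ)/def2-TZVP//B3LYP-D3(BJ)/def2-SVP gives a barrier, counted from the separated molecules, that is 5.8 kcal/mol higher, in electronic energy in the gas phase.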